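At the reactant end of the path, before any bond has started to change, what is there to react? There are two molecules, and the step as drawn reads `[CH:1]#[N+:2][CH2-:9].C[C:7](C(F)(F)F)=[CH2:3]>>C[C@:7]1(C(F)(F)F)[CH2:9][N:2]=[CH:1][CH2:3]1`. As drawn, from left to right, this step is a 1,3-dipolar cycloaddition of a nitrile ylide to an alkene.

What is the first molecule? The nitrile ylide `[CH:1]#[N+:2][CH2-:9]` is a chain of three heavy atoms: C1, N2 and C9. C1 bears one hydrogen and a triple bond to N2. N2 carries a formal positive charge. C9, a methylene end, carries a formal negative charge. The two end carbons of this chain bear hydrogen and no other group.

What is the second molecule? The alkene `C[C:7](C(F)(F)F)=[CH2:3]` has its double bond between C3 and C7. C3 is a methylene end with two hydrogens. C7 bears two groups, a methyl group and a trifluoromethyl group, so it carries no hydrogen.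

Which atoms meet, and which bonds change as drawn? Two bonds form, and no bond is drawn as breaking. C1-C3 forms between the end of the ylide that bears one hydrogen and the methylene end of the alkene. C9-C7 forms between the methylene end of the ylide and the alkene carbon that bears the two groups. C3-C7 drops to a single bond.

What stands at the product end? The product `C[C@:7]1(C(F)(F)F)[CH2:9][N:2]=[CH:1][CH2:3]1` is a ring of five atoms, running C7, C9, N2, C1, C3 and back to C7. It carries no formal charge. N2 is drawn with a double bond to C1, and C1 still bears its one hydrogen. C3 and C9 are methylene carbons of the ring. C7 is now bonded to four carbons: the methyl carbon, the trifluoromethyl carbon, C9 and C3. It is a stereocentre, drawn with one configuration.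

Where do the groups stand relative to the new bonds? The methyl and trifluoromethyl groups sit on C7, one end of C9-C7. They are one bond away from C3, one end of C1-C3. The partner atoms C1 and C9 bear hydrogen alone.

At B3LYP-D3(BJ)/def2-SVP in the gas phase: electronic energies, counted from the complex of the two partners; a bond's progress is the share made of its change in Wiberg bond order between the path's two ends. The step has a barrier of 7.4 kcal/mol and a reaction energy of -66.9 kcal/mol. The saddle point has C1-C3 at 2.36 Å (bond order 0.27) and C9-C7 at 2.57 Å (bond order 0.20).

The 166 steps of its class, computed alike, have a median of 23% for how far the two forming bonds have come at the saddle point, and eight of ten lie between 17% and 27%; here it is 24% on the mean: this step lies inside that span. These steps split at their median reaction energy, -61.9 kcal/mol: the more downhill half has its saddle points at a median of 22%, the other half at 24%: in this class the bonds have come less far at the saddle points of the more downhill steps; this step is of the more downhill half. Beside two other classes computed alike, from the most downhill on, each with its median reaction energy and the median of how far the bonds have come at its saddle points: this step's class, 166 steps: -61.9 kcal/mol, 23%; a rearrangement of an isocyanide to a nitrile, 195 steps: -19.3 kcal/mol, 61%; a [2+2] cycloreversion of a cyclobutanone to a ketene and an alkene, 32 steps: +22.7 kcal/mol, 52%. Eight of ten or more of the steps of this step's class keep within 6 points of its median; allow for as much on a next step of the class; less far the more downhill that next step is. With the geometries unchanged, a better level, ωB97M-V/def2-TZVP, gives this step a reaction energy of -74.5 kcal/mol. At ωB97M-V/def2-TZVP the median reaction energy for this step's class would be about -70 kcal/mol in place of -61.9 kcal/mol.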